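`O=Cc1cnc2nc(N3CCCC3)c(F)cc2[c:7]1[O-:9].C[CH2:1][Br:5]`

Let us read the left-hand side as drawn. O9 carries the formal negative charge and sits on ring carbon C7, and the ring carbon next to C7 bears a formyl group. In the other molecule, C1 is a methylene carbon carrying a methyl group and the bromine Br5. The whole reaction on the board is `O=Cc1cnc2nc(N3CCCC3)c(F)cc2[c:7]1[O-:9].C[CH2:1][Br:5]>>C[CH2:1][O:9][c:7]1c(C=O)cnc2nc(N3CCCC3)c(F)cc21.[Br-:5]`.

One bond forms, O9-C1, and one breaks, C1-Br5. The step is a halide displacement at carbon by an aryloxide.

What might we foresee from the drawing alone? The forecaster reasoned that the formyl group and the fused ring with its two nitrogens would spread the charge away from O9. It reasoned that this should make O9 a weak nucleophile. It also reasoned that a delocalised charge would weaken the ion-dipole attraction. The forecaster expected the electronic saddle point to lie above the separated molecules. Joining two molecules into one should add a free energy cost on top. A weak nucleophile should give a somewhat late transition state with C1-Br5 well stretched. The forecaster expected O9-C1 to be only partly formed there.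

Now we measure. Take the bond that has to go: the computation yields a C1-Br5 separation of 1.97 Å at the start of the path. Beside that picture we set the optimised saddle point, with lengths of 1.93 Å for O9-C1 and 2.55 Å for C1-Br5 at the transition state. The guess of 1.98 Å for O9-C1 turned out 0.05 Å too long. The forecast of 2.42 Å for C1-Br5 proved 0.13 Å too short. The three reacting atoms there make an angle O9-C1-Br5 of 167° at the saddle point. On the product side we read O9-C1 measuring 1.45 Å at the product end of the path.

How far has each bond changed at the saddle point? We need a convention for that: GFN2-xTB yielded the Wiberg bond orders and the charges. The calculation shows a bond order of 0.38 for O9-C1 at the saddle point, beside a bond order of 0.44 for C1-Br5. The link from O9 to the ring carries a bond order of 1.34 for C7-O9.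

Which partner gives up electrons? The substrate has given up charge at the saddle point, and the bromoethane has taken up charge at the saddle point.

How high is all this? The neural network potential OrbMol v2 yielded both energies and geometries. For the energies, values are gas-phase free energy (low modes after Grimme, at 298 K and 1 atm), counted from the isolated molecules, if nothing else is said. The climb comes out as a barrier of 26.1 kcal/mol. The blind guess of 18.0 kcal/mol for the barrier proved 8.1 kcal/mol too low. For the step as a whole we note a 14.2 kcal/mol reaction energy, between the separated, relaxed molecules of the two sides. A single initial conformer lies behind the barrier. The potential was trained to match ωB97M-V/def2-TZVPD. The uphill reaction energy belongs to the gas phase, where nothing solvates the small halide ion; in a polar solvent such an alkylation as a rule runs downhill.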